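Student: How high is the barrier when the methoxy group of `C=C=C(N)COC` shifts onto the allene carbon, and how near did a forecast from the drawings alone get?

Tutor: Begin with what the forecaster could see. It had the two drawn structures, the list of bonds that change, the method and the medium. It had no energy, no length and no bond order from any calculation.

Written with labels, the step is `C=[C:6]=[C:1](N)[CH2:9][O:2]C>>C=[C:6]([O:2]C)[C:1](N)=[CH2:9]`. In the reactant, O2 is bonded to the methylene carbon C9, C9 is bonded to C1, and C1 bears the amino group. C6 is the middle carbon of the allene. In the product, `[CH2:9]=[C:1](N)[C:6](=C)[O:2]C`, O2 is bonded to C6 instead. C9-O2 breaks and O2-C6 forms. C1-C6 drops to a single bond, and C9-C1 rises to a double bond. The four reacting atoms, C9, C1, C6 and O2, form a ring of four at the transition state.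

Now the forecast. The forecaster reasoned that a four-membered ring of reacting atoms would be costly to reach. It expected positive charge to build on C9 and C1 as the carbon-oxygen bond stretched, and it thought that the nitrogen lone pair would take up some of that charge, but this was a mistake: resonance spreads such an allylic charge over C9 and C6, not onto C1 or its amino group. The forecaster concluded that this supposed help from the amino group should moderate the barrier. It expected the product to be the more stable side, and it thought that this would pull the transition state toward the reactant. The forecaster argued that the demands of the small ring would keep both partial bonds long and roughly balanced. It therefore guessed a central transition state, in which the breaking bond would be stretched well beyond a normal bond and the forming bond would be slightly longer.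

Next, the geometry from the calculation. The saddle point shows O2-C6 at 2.17 Å and C9-O2 at 2.14 Å at the transition state. For what comes next, by bond order is meant the Wiberg bond order in the IAO basis, by charge the IAO charge, at B3LYP-D3(BJ)/def2-SVP on the data set's geometries. The calculation gives a bond order of 0.36 for O2-C6 at the transition state and a bond order of 0.43 for C9-O2. On how far each has come: O2-C6 stands at 33% of its change in bond order, and C9-O2 stands at 57% of its change in bond order. On the pair: the two forming and breaking bonds have made 45% of their change in bond order on average.

The question of height needs a convention: what follows is electronic energy at B3LYP-D3/TZVP in the gas phase wherever nothing else is named, with each barrier counted from the reactant as the data set optimised it on its own. The energies are the RGD1 data set's own, at B3LYP-D3/TZVP; the set assigned the saddle point to this reaction with a trained classifier and reports no path followed from it at a DFT level; bond orders and charges are ours, at B3LYP-D3(BJ)/def2-SVP on the data set's geometries. The calculation gives a barrier in electronic energy at B3LYP-D3/TZVP in the gas phase (above the reactant as the data set optimised it on its own) that comes to 63.8 kcal/mol. Between the two sides it gives a -19.5 kcal/mol reaction energy in electronic energy at B3LYP-D3/TZVP in the gas phase (between the molecules of the two sides, each as the data set optimised it on its own). For the way back it gives a reverse barrier in electronic energy at B3LYP-D3/TZVP in the gas phase (above the product as the data set optimised it on its own) that comes to 83.3 kcal/mol.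

Then the verdicts, item by item. On the height: the blind forecast of 38.0 kcal/mol for the barrier in electronic energy at B3LYP-D3/TZVP in the gas phase (above the reactant as the data set optimised it on its own) was 25.8 kcal/mol too low. On the position of the saddle point: the blind forecast that the transition state would be central holds: this is a central transition state. On the forming bond: the blind forecast of 2.10 Å for O2-C6 at the transition state was 0.07 Å too short, which counts as a hit. On the breaking bond: the forecast of 2.00 Å for C9-O2 was 0.14 Å too short, which counts as a hit.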